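Notes to self on what a quoted barrier stands for, using the ring closure of `[CH2:3]=[CH:4]/[CH:1]=[CH:6]/F` with `[CH2:7]=[C:5](C)C(C)=O`.

Bonds that change: C3-C7 forms and C6-C5 forms. C3-C4, C1-C6 and C7-C5 each drop to a single bond, and C4-C1 rises to a double bond. The product `CC(=O)[C@:5]1(C)[CH2:7][CH2:3][CH:4]=[CH:1][C@H:6]1F` is a six-membered ring, with the fluorine on C6 next to C5, which bears the methyl and the acetyl group. At the saddle point the reacting atoms form a ring of six atoms, exo, with the four-carbon partner s-cis.

Questions I want answered here. How high is the climb? How does the value depend on the kind of energy quoted? And from which starting point is it counted?

Convention for these notes: barriers are counted from the separated molecules; unless something else is named they are given in electronic energy, in the gas phase, at ωB97M-V/def2-TZVP//B3LYP-D3(BJ)/def2-SVP. On that footing the calculation gives a barrier in electronic energy above the separated molecules at ωB97M-V/def2-TZVP//B3LYP-D3(BJ)/def2-SVP in the gas phase that comes to 17.4 kcal/mol.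

Now the kinds of energy, one after another. With the vibrational ground level included I get a barrier in electronic energy with zero-point energy above the separated molecules at ωB97M-V/def2-TZVP//B3LYP-D3(BJ)/def2-SVP in the gas phase that comes to 19.5 kcal/mol. The thermal step beyond that leads to a barrier in enthalpy above the separated molecules at ωB97M-V/def2-TZVP//B3LYP-D3(BJ)/def2-SVP in the gas phase that comes to 18.5 kcal/mol. The harmonic treatment then yields a barrier in free energy (harmonic, 1 atm) above the separated molecules at ωB97M-V/def2-TZVP//B3LYP-D3(BJ)/def2-SVP in the gas phase that comes to 33.1 kcal/mol. What happens when the low modes are handled differently? The computed result is a barrier in free energy (low modes after Grimme, 1 atm) above the separated molecules at ωB97M-V/def2-TZVP//B3LYP-D3(BJ)/def2-SVP in the gas phase that comes to 33.4 kcal/mol.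

Reminder on the standard state: for dissolved species a free energy refers to a fixed reference concentration of every species, whereas the gas convention refers to a fixed reference pressure. Switching to the concentration reference leaves a barrier in free energy (low modes after Grimme, 1 M) above the separated molecules at ωB97M-V/def2-TZVP//B3LYP-D3(BJ)/def2-SVP in the gas phase that comes to 31.5 kcal/mol.

Next, the starting point. The two partners can form a complex on the way in, and that complex is a zero of its own. From there the same saddle point has a barrier in electronic energy above the complex of the two partners at ωB97M-V/def2-TZVP//B3LYP-D3(BJ)/def2-SVP in the gas phase that comes to 18.9 kcal/mol. In free energy the corresponding entry is a barrier in free energy (low modes after Grimme, 1 atm) above the complex of the two partners at ωB97M-V/def2-TZVP//B3LYP-D3(BJ)/def2-SVP in the gas phase that comes to 21.6 kcal/mol. How far apart do the two zeros lie at the level of the geometry? There, counted from the complex of the two partners the barrier in electronic energy at B3LYP-D3(BJ)/def2-SVP in the gas phase is 4.0 kcal/mol higher than counted from the separated molecules. The depth of the complex is no sharp number here: in a double-zeta basis close partners borrow each other's basis functions, and that lowers both the complex and the transition state by a few kcal/mol against the separated molecules.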